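I read a step like this the way I read any scheme, from what is on the page: `C[C:8](=[S:2])[O:7][c:1]1ccccc1-c1ccncc1>>C[C:8]([S:2][c:1]1ccccc1-c1ccncc1)=[O:7]`. Take the groups around the reacting atoms. C1 is a carbon of a benzene ring, and the ring carbon right next to it carries a pyridine ring. C1 is tied to O7, and O7 is tied to C8. C8 carries a methyl group and a double bond to S2.

The step drawn here, read from left to right, is a 1,3 shift of an aryl group from oxygen to sulfur in O-aryl thiono compounds.

Put the two drawings side by side and the changes are easy to name. C1-O7 breaks and C1-S2 forms, in the same step. C8 keeps both of its neighbours, O7 and S2, but the double bond changes partner: O7-C8 rises to a double bond and C8-S2 drops to a single bond. That leaves a few things I want to know before I heat anything. How long are the two bonds at C1 at the saddle point? How far has each one come? What has happened around C8 by then? Which of O7 and S2 picks up electrons on the way there? How high is the climb, and where does the step end?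

The optimised transition state has 2.30 Å for C1-S2 and 1.88 Å for C1-O7 at the transition state. For scale, the path starts with a C1-O7 distance of 1.39 Å at the reactant end of the path and finishes with a C1-S2 distance of 1.79 Å at the product end of the path.

To judge progress, note that bond orders are Wiberg bond orders in the IAO basis and charges are IAO charges, at B3LYP-D3(BJ)/def2-SVP. In the calculation, C1-S2 has covered 53% of the way to its product bond order at the transition state, and C1-O7 has covered 55% of the way to its product bond order. C1-O7 and C1-S2 are about equally far along at the transition state. The transition state is central, and the path has a single stage. Around C8, the same structure has an O7-C8 bond order of 1.47 at the transition state and a C8-S2 bond order of 1.39.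

Now the charges on the two atoms that trade places. The oxygen end shows O7 with a charge of -0.28 e at the reactant end of the path, then O7 with a charge of -0.36 e at the transition state. The sulfur end shows S2 with a charge of -0.14 e at the reactant end of the path, then S2 with a charge of -0.02 e at the transition state.

That brings me to the height of the climb. The level is ωB97M-V/def2-TZVP//B3LYP-D3(BJ)/def2-SVP in the gas phase, the energies are given in electronic energy with zero-point energy and a barrier is counted from the reactant at its lowest located minimum, unless something else is named. As computed, with the saddle point and the minima on both sides kept as optimised at B3LYP-D3(BJ)/def2-SVP, the barrier in electronic energy with zero-point energy above the reactant at its lowest located minimum in the gas phase comes to 40.2 kcal/mol at B3LYP-D3(BJ)/def2-SVP, 39.7 kcal/mol at B3LYP/6-31G(d), 39.7 kcal/mol at B3LYP-D3(BJ)/6-31G(d), 38.3 kcal/mol at B3LYP-D3(BJ)/def2-TZVP and 42.6 kcal/mol at ωB97M-V/def2-TZVP.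

Does a continuum solvent shift that barrier? In the calculation, going from the gas phase to the SMD (solvation model based on density) continuum model of acetonitrile at B3LYP-D3(BJ)/def2-SVP, in electronic energy, moves the barrier, counted from the reactant at its lowest located minimum, by 0.1 kcal/mol: the two values count as about the same.

Where does the step end? The calculation closes it with a -11.8 kcal/mol reaction energy at ωB97M-V/def2-TZVP//B3LYP-D3(BJ)/def2-SVP in the gas phase, in electronic energy with zero-point energy, between the reactant and the product, each at its lowest located minimum.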